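Student: If someone sees only the drawn structures of this rearrangement, how close can a forecast of the saddle point and the barrier come?

Tutor: Let us begin with what the forecaster could see. It had the reactant `[H]/[O+:3]=[C-:5]\[C:8](=[CH:9]/C)[CH:2](C)O`, the product `C[CH:9]([C:8]#[C:5][OH:3])[CH:2](C)O`, the list of bonds that change, and the level and medium of the calculation. It had no number from the calculation at all.

Read the drawings yourself. In the reactant C5 carries a formal negative charge and O3 a formal positive one, and C5 is bonded to C8. C8 holds a double bond to C9 and a single bond to C2, the carbon that bears a methyl group and a hydroxyl group. In the product C2 is attached to C9. So C2-C9 forms and C2-C8 breaks. C9-C8 and O3-C5 each drop to a single bond, and C5-C8 rises from a single to a triple bond. The three atoms C2, C8 and C9 make up the ring of the transition state.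

Now the reasoning. The forecaster pictured a shift of the C2 group from one carbon to its neighbour in a bridged arrangement. It reasoned that C2 would be partly bonded to both carbons there. The forecaster judged that such a bridge should be fairly symmetric, so it expected a central transition state. It expected the breaking bond to be stretched, and it expected the forming bond to be somewhat longer than that. For the barrier, the forecaster weighed the cost of breaking a carbon-carbon single bond against the help that the hydroxyl groups should give. It thought that the hydroxyl group on C5 would stabilise the reactant and so would add to the barrier.

Then the calculation. For the geometry of the three-membered ring it gives C2-C9 at 2.25 Å and C2-C8 at 2.00 Å at the transition state. To say how far each bond has come we need a convention: charges are IAO charges and bond orders are Wiberg bond orders in the IAO basis, at B3LYP-D3(BJ)/def2-SVP on the data set's geometries. On the bond that forms, C2-C9 has made 36% of its change in bond order at the transition state, and on the one that breaks, C2-C8 has made 59% of its change in bond order. For the pair as a whole, the two forming and breaking bonds have made 48% of their change in bond order on average. The bond beside the ring shows a C5-C8 bond order of 1.97.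

For the energies a convention comes before anything else: what follows is electronic energy at B3LYP-D3/TZVP in the gas phase wherever nothing else is named, with each barrier counted from the reactant as the data set optimised it on its own. The energies are the RGD1 data set's own, at B3LYP-D3/TZVP; the set assigned the saddle point to this reaction with a trained classifier and reports no path followed from it at a DFT level; bond orders and charges are ours, at B3LYP-D3(BJ)/def2-SVP on the data set's geometries. The calculation gives a 54.8 kcal/mol barrier in electronic energy at B3LYP-D3/TZVP in the gas phase (above the reactant as the data set optimised it on its own). Between the two sides it gives a reaction energy of -17.5 kcal/mol in electronic energy at B3LYP-D3/TZVP in the gas phase (between the molecules of the two sides, each as the data set optimised it on its own). For the back reaction the calculation gives a reverse barrier in electronic energy at B3LYP-D3/TZVP in the gas phase (above the product as the data set optimised it on its own) that comes to 72.3 kcal/mol.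

Now the verdicts, item by item. On the forming bond: the blind forecast of 2.20 Å for C2-C9 at the transition state came out 0.05 Å too short, which counts as a hit. On the breaking bond: the forecast of 2.05 Å for C2-C8 came out 0.05 Å too long, which counts as a hit. On the position of the saddle point: the blind forecast that the transition state would be central holds: the saddle point is central. On the height of the barrier: the blind forecast of 30.0 kcal/mol for the barrier in electronic energy at B3LYP-D3/TZVP in the gas phase (above the reactant as the data set optimised it on its own) came out 24.8 kcal/mol too low.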